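`C[C:3](C)=[S+:1][O-:9].C[C:2]#[C:5]C=O`

Two methyl groups sit on C3 of the sulfine, a methyl group sits on C2 of the alkyne, and an aldehyde group sits on C5: `C[C:3](C)=[S+:1][O-:9].C[C:2]#[C:5]C=O>>C[C:3]1(C)[S:1][O:9][C:5](C=O)=[C:2]1C`. The step drawn here, read from left to right, is a 1,3-dipolar cycloaddition of a sulfine (a thiocarbonyl oxide) to an alkyne.

Start with the sulfine. C3 carries no hydrogen: its substituents are the two methyl groups and S1, joined to it by a double bond. S1 carries the formal plus charge and is singly bonded to O9, which carries the formal minus charge. The reacting chain of this molecule runs C3, S1, O9, and its two ends are C3 and O9.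

In the alkyne, C2 and C5 are joined by a triple bond, and neither carries a hydrogen. C2 is the end with the methyl group, C5 the end with the aldehyde group, and the carbonyl of that group is drawn unchanged on both sides of the arrow.

Two bonds form: C3-C2 and O9-C5. The carbon end of the sulfine thus joins the methyl-bearing end of the alkyne, and its oxygen end joins the aldehyde-bearing end. In the same step, C3-S1 drops to a single bond, and C2-C5 drops to a double bond. At the saddle point the reacting atoms form a ring of five atoms.

The product is a neutral five-membered ring in which S1 and O9 are neighbours. C3 now bears its two methyl groups on a saturated ring carbon, and C5 bears O9 and the aldehyde group.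

The geometries come from B3LYP-D3(BJ)/def2-SVP; the barriers, electronic energies in the gas phase, count from the separated molecules. This step's barrier is 23.0 kcal/mol at B3LYP/def2-SVP and 13.6 kcal/mol at B3LYP-D3(BJ)/def2-SVP: it moves by -9.4 kcal/mol. The 511 steps of its class computed alike show -8.9 kcal/mol in the median for that change, eight of ten between -10.6 kcal/mol and -6.8 kcal/mol: this step lies inside that span. A next step of this class computed alike: its barrier at B3LYP/def2-SVP plus the class's median, give or take 2.1 kcal/mol, is what to expect at B3LYP-D3(BJ)/def2-SVP: it held in eight of ten or more of these steps. Tried on this step: 14.1 kcal/mol expected, 13.6 kcal/mol found at B3LYP-D3(BJ)/def2-SVP: off by 0.5 kcal/mol, inside the allowance. A basis as small as def2-SVP describes oxidised sulfur poorly. This step's barrier is better taken from ωB97M-V/def2-TZVP, which on the same geometries gives 23.6 kcal/mol.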